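`C[C:6](=O)[C@@:5]1(C)[CH:9]=[CH:4][C:1](c2ccc(C#N)cc2)=[CH:7]1`

C6-C7 to make, C6-C5 to break, in `C[C:6](=O)[C@@:5]1(C)[CH:9]=[CH:4][C:1](c2ccc(C#N)cc2)=[CH:7]1>>C[C:6](=O)[C@H:7]1[C:5](C)=[CH:9][CH:4]=[C:1]1c1ccc(C#N)cc1`. As drawn, from left to right, this step is a [1,5]-sigmatropic shift of an acyl group around a cyclopentadiene ring.

Reactant to begin with. The ring is a carbocycle of five atoms, C5, C9, C4, C1 and C7 in that order, closed by a single bond between C7 and C5. C5 is its one saturated carbon and a quaternary centre: besides its two ring neighbours, C9 and C7, it bears a methyl group and the acetyl group, attached through the carbonyl carbon C6. C6 has no bond to any ring carbon except C5. The drawn double bonds are C4-C9 and C7-C1, and the single bond C1-C4 links them. The four atoms C9, C4, C1 and C7 carry the diene. C1 bears a para-cyanophenyl group and no hydrogen; C4, C7 and C9 bear one hydrogen each.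

Now the changes. C6 keeps its oxygen and its methyl group through the step; its partner in the ring is what changes. C6-C5 breaks and C6-C7 forms, and C5 and C7 are direct ring neighbours. C5-C9 rises to a double bond. C1-C4 rises to a double bond. C7-C1 drops to a single bond, and C4-C9 drops to a single bond. That touches four of the five ring bonds; the link between C5 and C7 is single on both sides. Every hydrogen stays on its carbon in the drawing.

In the product the saturated ring carbon is C7, bearing its hydrogen and the acetyl group, while C5 now bears just the methyl group and C1 has its aryl group on a new double bond; the stereocentre drawn at C5 in the reactant stands at C7.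

Both barriers count from the reactant at its lowest located minimum, at B3LYP-D3(BJ)/def2-SVP, with geometries and harmonic frequencies of that level, as an ideal gas at 298.15 K and 1 atm; in this class one molecule passes through the saddle point. Added here are the changes in zero-point energy and thermal enthalpy and the entropy term, which is minus the temperature times the change in entropy. A correction of +0.1 kcal/mol leads from 17.0 kcal/mol in electronic energy to 17.1 kcal/mol in free energy. The entropy term alone comes to +1.2 kcal/mol: a single molecule keeps its translation and nearly all its rotation on the way to the saddle point. 145 reactions counted for the class: a median correction of -0.6 kcal/mol, four in five between -1.4 kcal/mol and +0.1 kcal/mol; here it lies at the upper end of that range. Among these reactions a correction of -0.6 kcal/mol brought the electronic barrier to the one in free energy, within a margin of 0.8 kcal/mol, in at least four cases in five. Here: 17.0 kcal/mol less 0.6 kcal/mol leaves 16.4 kcal/mol, against 17.1 kcal/mol computed: 0.7 kcal/mol apart, inside the margin.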